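A: Start with the drawing, `FC(F)(F)[c:1]1[c:8]([O:13][CH2:10][CH:9]=[CH2:6])[cH:7][cH:12][cH:5][cH:2]1`. A benzene ring carries an allyloxy group on C8 and a trifluoromethyl group on the neighbouring C1. The allyl chain runs from O13 through the methylene C10 and the middle carbon C9 to the terminal methylene C6.

B: And the product?

A: `FC(F)(F)[C@@:1]1([CH2:6][CH:9]=[CH2:10])[C:8](=[O:13])[CH:7]=[CH:12][CH:5]=[CH:2]1`. C1-C6 forms and O13-C10 breaks. C8-O13 rises to a double bond, and so does C10-C9, while C9-C6 drops to a single bond. C1 ends with four carbon neighbours, among them the trifluoromethyl group and the allyl group. It has no hydrogen to give up, so the step stops at the cyclohexadienone.

B: Six atoms, C1, C8, O13, C10, C9 and C6, make the ring at the transition state, and it is a chair. What would one expect from the structures alone?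

A: The forecaster reasoned that the ring's special stabilisation would have to be given up. It also reasoned that a quaternary carbon next to the trifluoromethyl group should be costly to build. The barrier was therefore expected to lie above that of a plain allyl vinyl ether.

B: And the sequence of the two bonds?

A: The forecaster thought that the polarised carbon-oxygen bond should give way readily, and that the new carbon-carbon bond would come after it. It judged the dienone less stable than the ether, so it expected a late transition state. It pictured a single transition state and expected no intermediate.

B: Then walk the path. Conventions, please.

A: For the energies, barriers are counted from the minimum at the reactant end of the path; unless something else is named they are given in electronic energy, in the gas phase, at B3LYP-D3(BJ)/def2-SVP. As for bonding, the bond orders are of Wiberg's kind, in the IAO basis.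

B: Where do C6 and C1 stand at the start of the stretch, and what does O13-C10 look like there?

A: In the calculation, 3% into the stretch of the path in which the bonds change, the electronic energy at B3LYP-D3(BJ)/def2-SVP in the gas phase stands at 14.5 kcal/mol above the minimum at the reactant end of the path; C1-C6 is 2.63 Å long (bond order 0.04), O13-C10 is 1.50 Å long (0.86).

B: Next I would look at the top of the profile, at the same two bonds.

A: There, 52% into that stretch the energy stands at 34.7 kcal/mol; C1-C6 is 2.23 Å long (bond order 0.35), O13-C10 is 2.15 Å long (0.28).

B: Is that point the saddle?

A: Yes, the transition state comes at 52% of the stretch of the path in which the bonds change. On its position, the blind forecast that the transition state would be late does not hold: judged by how far the bond changes have come, the transition state is central.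

B: Which of the two bonds is further on at that geometry?

A: The bond orders settle it: at the transition state, O13-C10 is further along than C1-C6. Over the whole path, O13-C10 is half changed at 37% of the stretch of the path in which the bonds change, and C1-C6 is half changed at 62% of that stretch.

B: So much for the midpoints; now the sequence.

A: The blind forecast that O13-C10 would change before C1-C6 along the path holds: along the path O13-C10 changes before C1-C6.

B: Does anything interrupt the path between ether and dienone?

A: Regarding its shape, the forecast that the path would run in one stage holds: the path runs in one stage.

B: How high is the climb?

A: The optimised saddle point stands for a barrier in electronic energy above the minimum at the reactant end of the path at B3LYP-D3(BJ)/def2-SVP in the gas phase that comes to 34.7 kcal/mol. A single-point energy on the same geometries yields a barrier in electronic energy above the minimum at the reactant end of the path at ωB97M-V/def2-TZVP//B3LYP-D3(BJ)/def2-SVP in the gas phase that comes to 41.4 kcal/mol.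

B: And the height that was put forward blind?

A: Set against the path's own value, the blind forecast of 34.0 kcal/mol for the barrier in electronic energy above the minimum at the reactant end of the path at B3LYP-D3(BJ)/def2-SVP in the gas phase was 0.7 kcal/mol too low, which counts as a hit.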